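Let us start with what the forecaster had in front of it: the drawn structures, the bonds that change, the level, the medium and the question. It had no number from the calculation, no length, no energy and no charge. We stand at the same board now, and for a moment we keep to that view.

We draw the two molecules side by side: partner A is `CS[CH:7]=[C:6]=O`, which bears C6 and C7, and partner B is `COC(=O)OC[CH:9]=[O:3]`, which bears O3 and C9. In partner A, C7 carries a sulfur with a methyl group on it, and C6 sits between C7 and the terminal oxygen. Partner B ends in an aldehyde group, with C9 double-bonded to O3, and a methylene links C9 to the carbonate group. The drawn product has a ring of four atoms. Two bonds form, C7-C9 and C6-O3. C7-C6 drops to a single bond, and C9-O3 drops to a single bond as well.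

The forecaster reasoned that O3 would attack C6, the electrophilic central carbon of the ketene. It expected the lone pair of O3 to add readily there, and it expected C7-C9 to form as enolate-like character at C7 swung toward C9. The forecaster inferred a distance for each forming bond from that picture. The forecaster judged that those two distances would make the transition state central. The forecaster argued that the aldehyde oxygen would be a modest nucleophile. It reasoned that the four-membered ring would force a twisted approach. The forecaster inferred a figure for the barrier above the complex from those two points.

Now we turn to the calculation, and the geometry comes first. Along the path the bonds change in one stage. The optimised saddle point has a C7-C9 distance of 2.37 Å at the transition state; the forecast of 2.45 Å for C7-C9 was 0.08 Å too long, which counts as a hit. For the carbon-oxygen bond the same structure has a C6-O3 distance of 1.81 Å, and the forecast of 1.75 Å for C6-O3 was 0.06 Å too short, which counts as a hit. As a ruler on the board, the closed ring has a C7-C9 distance of 1.55 Å at the product end of the path and a C6-O3 distance of 1.37 Å.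

Lengths want a second measure beside them, and we take it from the electrons. Bond orders are Wiberg bond orders in the IAO basis and charges are IAO charges, at B3LYP-D3(BJ)/def2-SVP. Reading the two new bonds at the saddle point, we have C7-C9 with a bond order of 0.25 at the transition state and C6-O3 with a bond order of 0.41. The two bonds drawn double in the partners stand beside them, with C7-C6 with a bond order of 1.36 and C9-O3 with a bond order of 1.43. Now we set each new bond on its own scale, from nothing at the start to its value in the ring. C7-C9 stands at 26% of its change in bond order at the transition state, and C6-O3 stands at 39% of its change in bond order. The two forming bonds have made 33% of their change in bond order on average. How far along the path does that put the saddle point? The blind forecast that the transition state would be central does not hold: the saddle point is early.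

We can also follow the atoms themselves, one pair at a time. On the carbon that receives the oxygen we read a charge of 0.45 e on C6 at the reactant end of the path and then a charge of 0.43 e on C6 at the transition state. Its new neighbour shows a charge of -0.37 e on O3 at the reactant end of the path and then a charge of -0.39 e on O3 at the transition state. The carbon bearing the sulfur shows a charge of -0.48 e on C7 at the reactant end of the path and then a charge of -0.42 e on C7 at the transition state. The aldehyde carbon shows a charge of 0.26 e on C9 at the reactant end of the path and then a charge of 0.20 e on C9 at the transition state.

Next we write the frontier orbitals of the two partners on the board. Partner A brings the HOMO of partner A at -6.5 eV at B3LYP-D3(BJ)/def2-SVP and the LUMO of partner A at -1.4 eV at B3LYP-D3(BJ)/def2-SVP. Partner B brings the HOMO of partner B at -7.3 eV at B3LYP-D3(BJ)/def2-SVP and the LUMO of partner B at -1.0 eV at B3LYP-D3(BJ)/def2-SVP. Pairing each filled orbital with the empty one across the way, we get this comparison: the gap from the HOMO of partner A to the LUMO of partner B at B3LYP-D3(BJ)/def2-SVP, 5.5 eV, is smaller than the gap from the HOMO of partner B to the LUMO of partner A at B3LYP-D3(BJ)/def2-SVP, 5.8 eV.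

Energies enter the discussion now, and one convention covers them: unless something else is named, an energy here is an electronic energy at ωB97M-V/def2-TZVP on geometries from B3LYP-D3(BJ)/def2-SVP in the gas phase, and a barrier is counted from the complex of the two partners. What does it cost to bend the partners into their shapes at the saddle point, and what comes back once they interact? The 22.2 kcal/mol of electronic energy to distort partner A, the 8.0 kcal/mol of electronic energy to distort partner B and the electronic interaction energy of -14.7 kcal/mol between them add up to the barrier of 15.5 kcal/mol in electronic energy above the separated molecules at B3LYP-D3(BJ)/def2-SVP in the gas phase. Beside it we write a barrier of 22.8 kcal/mol in electronic energy above the complex of the two partners at B3LYP-D3(BJ)/def2-SVP in the gas phase. Keep basis-set superposition in mind: with a double-zeta basis, partners that sit close use each other's basis functions, so the complex and the saddle point both come out a few kcal/mol too low relative to the separated molecules. The step as a whole carries a -27.6 kcal/mol reaction energy in electronic energy between the minima at the two ends of the path at ωB97M-V/def2-TZVP//B3LYP-D3(BJ)/def2-SVP in the gas phase. Last comes the height of the barrier itself, and the calculation gives a barrier of 27.7 kcal/mol in electronic energy above the complex of the two partners at ωB97M-V/def2-TZVP//B3LYP-D3(BJ)/def2-SVP in the gas phase. The blind forecast of 32.0 kcal/mol for the barrier in electronic energy above the complex of the two partners at ωB97M-V/def2-TZVP//B3LYP-D3(BJ)/def2-SVP in the gas phase was 4.3 kcal/mol too high.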